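At the reactant end of the path, where no bond has yet started to change, the partners are the sulfide `CSc1ccc(Cl)cc1` and the peracid `O=C(OO)C1CC1`. With labels on the reacting atoms, the step is drawn as `C[S:6]c1ccc(Cl)cc1.C1CC1[C:3](=[O:2])[O:7][OH:8]>>C[S@@:6](c1ccc(Cl)cc1)=[O:8].C1CC1[C:3]([OH:2])=[O:7]`. The step drawn here, read from left to right, is an oxidation of a sulfide or thiophene at sulfur by a peracid.

In the sulfide, S6 carries a methyl group and a benzene ring that bears a chlorine atom, and it has no bond to oxygen. In the peracid, a three-membered carbon ring is joined to C3; C3 bears the doubly bonded O2 and the singly bonded O7, O7 is joined to O8, and O8 carries H8. On the product side, O8 stands on S6, the former H8 stands on O2, and O7 is the doubly bonded oxygen of the acid. Two bonds form, S6-O8 and H8-O2. Two bonds break, O8-H8 and O8-O7. C3-O2 drops to a single bond and O7-C3 rises to a double bond. O8 passes from O7 to S6, and H8 passes from O8 to O2.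

For the account of the path, barriers are counted from the complex of the two partners; unless something else is named they are given in electronic energy, in the gas phase, at B3LYP-D3(BJ)/def2-SVP. The charges are IAO charges and the bond orders are of Wiberg's kind, in the IAO basis. The atoms to look at are S6 and O8, and in the calculation at 4% of the stretch of the path in which the bonds change the electronic energy at B3LYP-D3(BJ)/def2-SVP in the gas phase is 10.9 kcal/mol above the complex of the two partners, with S6-O8 at 2.54 Å (bond order 0.08), H8-O2 at 1.77 Å (0.09), O8-H8 at 0.99 Å (0.75), O8-O7 at 1.48 Å (0.90). The next bond to watch is O8-O7.

Where does the transition state lie? The transition state lies at 44% of the stretch of the path in which the bonds change. How high is the barrier to it? The calculation gives a barrier of 17.6 kcal/mol in electronic energy above the complex of the two partners at B3LYP-D3(BJ)/def2-SVP in the gas phase. Beside that figure stands a barrier of 24.8 kcal/mol in electronic energy above the complex of the two partners at ωB97M-V/def2-TZVP//B3LYP-D3(BJ)/def2-SVP in the gas phase.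

Which of the two forming bonds, S6-O8 or H8-O2, has come further at the transition state? At the transition state, H8-O2 is less advanced than S6-O8. Which of the two breaking bonds, O8-O7 or O8-H8, has come further there? O8-O7 is further along than O8-H8 at the transition state. And how far have the changes come as a whole? Judged by how far the bond changes have come, the transition state is early.

Do the bonds change together or one after the other? Along the path S6-O8 changes before H8-O2, and along the path O8-H8 lags behind O8-O7. Along the path the bonds change in one stage. Along the path H8-O2 and O8-H8 change together.

Once more S6, O8 and O7 are the atoms to look at, and on the computed path at 51% of the stretch of the path in which the bonds change the electronic energy at B3LYP-D3(BJ)/def2-SVP in the gas phase is 17.3 kcal/mol above the complex of the two partners, with S6-O8 at 2.06 Å (bond order 0.54), H8-O2 at 1.63 Å (0.16), O8-H8 at 1.02 Å (0.70), O8-O7 at 1.92 Å (0.41). The point at 51% of that stretch is not the path's end: its energy stands 54.2 kcal/mol above the minimum at the product end of the path. The step has a reaction energy of -36.9 kcal/mol in electronic energy between the minima at the two ends of the path at B3LYP-D3(BJ)/def2-SVP in the gas phase. Oxidised sulfur needs a larger basis than def2-SVP. With the geometries unchanged, a better level, ωB97M-V/def2-TZVP, gives this step a reaction energy of -47.7 kcal/mol.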